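`CC(=O)N(C)[CH2:1][CH2:6][S@:8](C)=[O:9]>>CC(=O)N(C)[CH:1]=[CH2:6].C[S:8][OH:9]`

`C[S@@:8](=[O:9])[CH2:6][CH2:1]C=O>>C[S:8][OH:9].O=C[CH:1]=[CH2:6]`

The pair shown is made of two reactions of a single class: from left to right as drawn, a sulfoxide syn elimination each time.

The single change between the two reactions is the group on C1: the acetyl(methyl)amino member carries an acetyl(methyl)amino group there, bonded through its nitrogen, and the formyl member carries a formyl group, bonded through its carbon. The left-hand side of each reaction holds one molecule, a sulfoxide with a link of two carbons, C1 and C6. H1 stands on C1, S8 stands on C6, and S8 bears a methyl group and O9. The right-hand side holds two molecules. One is an alkene with C1 and C6 as its double-bonded carbons; the other has a methyl group on S8, O9 on S8 and the former H1 on O9. The right-hand side has one new bond, H1-O9, and C1-C6 rises to a double bond. H1-C1 and C6-S8 are gone. The sulfur-oxygen bond, drawn double on the left, is drawn single on the right. The changed group stands directly on C1, an atom whose bonds change: on the left-hand side on the carbon that holds H1, with C6 between it and S8, and on the right-hand side on one end of the alkene double bond.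

Neither kind of energy has structures of its own: structures and harmonic frequencies are those of B3LYP-D3(BJ)/def2-SVP; only the kind of energy changes; level and medium stay B3LYP-D3(BJ)/def2-SVP and the gas phase; which member has the lower, that is the more negative, reaction energy is said only for differences above 1.0 kcal/mol; both reaction energies are defined alike: the difference between the separate, relaxed molecules of the two sides, with the left-hand side subtracted; free energy is meant at 298.15 K, with each molecule as an ideal gas at 1 atm; where one molecule becomes two, vibration is traded for the free motion of a further molecule, and the entropy so gained puts the reaction energy in free energy below the electronic one.

The reaction energies in electronic energy are 9.3 kcal/mol (the acetyl(methyl)amino member) and 11.4 kcal/mol (the formyl member): a difference of 2.1 kcal/mol, and the acetyl(methyl)amino member lies lower.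

For the reaction energy in free energy the calculation returns -5.5 kcal/mol for the acetyl(methyl)amino member and -3.1 kcal/mol for the formyl member; the acetyl(methyl)amino member's reaction energy is the lower of the two, by 2.4 kcal/mol.

The difference, the formyl member's reaction energy less the acetyl(methyl)amino member's, is what a formal exchange would cost or give: the formyl member's reaction forwards together with the acetyl(methyl)amino member's backwards.

On going from electronic energy to free energy the reaction energy of the acetyl(methyl)amino member shifts by -14.8 kcal/mol, the one of the formyl member by -14.5 kcal/mol; with its sign, the difference is +2.1 kcal/mol before and +2.4 kcal/mol after the change, 0.3 kcal/mol apart.

For this class the count runs over 74 pairs, which draw on 69 reactions: a reaction energy shifts by 15.5 kcal/mol in the median, a difference by 0.8 kcal/mol (sizes only); eight in ten differences change by 1.5 kcal/mol at most; ranking is possible in electronic energy for 47 pairs: in free energy the ranking comes out the same in 40, opposite in none, too close to call in 7; that count includes this pair.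

For a pair of the class that was not counted, the difference in free energy can be put equal to the one in electronic energy, a rule that is off by 1.5 kcal/mol or less eight times out of ten; the lower member stays the lower in 40 of 47 pairs that can be ranked; one reaction energy alone shifts by 15.5 kcal/mol in the median, at least double the 0.8 kcal/mol of a difference; the counts compare one setting with the other and give no verdict on the harmonic treatment.

The rule, applied to this pair, misses by 0.3 kcal/mol, within the 1.5 kcal/mol allowed; and the acetyl(methyl)amino member keeps the lower reaction energy from electronic energy to free energy.

How often such an estimate holds was counted on some computed cases of the class; for further cases it may hold less often.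

On the same geometries the more reliable ωB97M-V/def2-TZVP gives electronic reaction energies of +16.4 kcal/mol for the acetyl(methyl)amino member and +17.4 kcal/mol for the formyl member. By those values the two reaction energies are too close to rank. In free energy the same shift makes +2.9 kcal/mol for the formyl member, which is uphill, not downhill.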